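`CC(=O)N(C)c1ccc([C:2]2=[CH:3][C:7](=[O:5])[C:6](=[O:8])[O:1]2)cc1`

The bonds to follow are O1-C6 and C6-C7, both of which break in the step as drawn: `CC(=O)N(C)c1ccc([C:2]2=[CH:3][C:7](=[O:5])[C:6](=[O:8])[O:1]2)cc1>>CC(=O)N(C)c1ccc([C:2]([CH:3]=[C:7]=[O:5])=[O:1])cc1.[C-:6]#[O+:8]`. As drawn, from left to right, this step is a loss of carbon monoxide from a furan-2,3-dione to an alpha-oxoketene. The reactant holds a five-membered ring. Going round it, O1 is joined to C2 and C6, C6 to C7, C7 to C3, and C3 to C2. C6 carries O8, C7 carries O5, and C2 carries the benzene ring with its amide group. With O1-C6 and C6-C7 broken, C6 leaves with O8 as carbon monoxide. In the remaining chain, O1-C2 rises to a double bond, C3-C2 drops to a single bond, and C7-C3 rises to a double bond; in the departing carbon monoxide, C6-O8 rises to a triple bond.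

How high is the pass between these two ends, and which of the several figures for one saddle point is the one to quote? How far apart do those figures stand once the kind of energy and the zero change?

For what comes, the level is ωB97M-V/def2-TZVP//B3LYP-D3(BJ)/def2-SVP in the gas phase and the energies are given in electronic energy, unless something else is named; a barrier is counted from the reactant at its lowest located minimum. On that footing the step faces a 27.8 kcal/mol barrier in electronic energy above the reactant at its lowest located minimum at ωB97M-V/def2-TZVP//B3LYP-D3(BJ)/def2-SVP in the gas phase. That is the bare figure, before any vibrations are counted. Vibrations enter next, and with zero-point energy the saddle point stands at a 25.0 kcal/mol barrier in electronic energy with zero-point energy above the reactant at its lowest located minimum at ωB97M-V/def2-TZVP//B3LYP-D3(BJ)/def2-SVP in the gas phase. The enthalpy of activation is the heat content of the saddle point minus that of the reactant, with the zero-point and thermal vibrational energy of each included. For this step the calculation arrives at a 25.8 kcal/mol barrier in enthalpy above the reactant at its lowest located minimum at ωB97M-V/def2-TZVP//B3LYP-D3(BJ)/def2-SVP in the gas phase. Turning to free energy, the step stands at a 23.3 kcal/mol barrier in free energy (harmonic, 1 atm) above the reactant at its lowest located minimum at ωB97M-V/def2-TZVP//B3LYP-D3(BJ)/def2-SVP in the gas phase. Going from electronic energy to free energy (harmonic, 1 atm) at B3LYP-D3(BJ)/def2-SVP in the gas phase lowers the barrier, counted from the reactant at its lowest located minimum, by 4.6 kcal/mol. With the low modes handled by the other recipe, the same saddle point carries a 23.9 kcal/mol barrier in free energy (low modes after Grimme, 1 atm) above the reactant at its lowest located minimum at ωB97M-V/def2-TZVP//B3LYP-D3(BJ)/def2-SVP in the gas phase. The other standard state gives a 23.3 kcal/mol barrier in free energy (harmonic, 1 M) above the reactant at its lowest located minimum at ωB97M-V/def2-TZVP//B3LYP-D3(BJ)/def2-SVP in the gas phase, and with that low-mode recipe a 23.9 kcal/mol barrier in free energy (low modes after Grimme, 1 M) above the reactant at its lowest located minimum at ωB97M-V/def2-TZVP//B3LYP-D3(BJ)/def2-SVP in the gas phase.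

Where does the count start? This is one molecule coming apart, so there is no complex of two partners to count from. One reactant still offers two zeros: its lowest minimum, used so far, and the minimum reached at the reactant end of the path. Here the step shows a 27.9 kcal/mol barrier in electronic energy above the minimum at the reactant end of the path at ωB97M-V/def2-TZVP//B3LYP-D3(BJ)/def2-SVP in the gas phase.

That leaves where the step leads. The step has a reaction energy of 12.2 kcal/mol in electronic energy between the minima at the two ends of the path at ωB97M-V/def2-TZVP//B3LYP-D3(BJ)/def2-SVP in the gas phase. The same step has a reaction energy of 19.3 kcal/mol in electronic energy between the minima at the two ends of the path at B3LYP-D3(BJ)/def2-SVP in the gas phase.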